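The forecaster thought at once of a group transfer, in which one partner would hand over two hydrogens in a single cyclic event. Let me lay out what is drawn. The reactants are `[H]/[N:7]=[CH:4]/[CH:1]=[CH2:6]` and `O=[CH:3][NH2:10]`. The products are `[CH2:1]1[CH2:6][CH:4]1[NH2:7]` and `O=[C:3]=[NH:10]`. I read off the changes. C3-H3 breaks. N10-H10 breaks. H3-C1 forms. H10-N7 forms. C4-C6 closes, and a three-membered ring results. The reacting atoms make a ring of eight at the transition state. That is all the drawing tells me.

Now the forecaster's reasoning. The forecaster reasoned that both bonds to hydrogen in the amide should be strong and costly to give up. It reasoned that the cumulated product would repay only part of that cost. The forecaster argued that the other product would carry the penalty of a small ring, and that the conjugation of the imine would be given up as well. It also expected extra cost from bringing C4 and C6 close while both hydrogens are in flight. On those reasons the forecaster expected a very high barrier. The forecaster judged that the two sides should differ only slightly in energy, and that both hydrogens would move as one. It therefore expected a central transition state. Each hydrogen should then sit roughly between its two heavy atoms. The forecaster thought that H10 would stay somewhat closer to N10 than to N7, so that the forming bond should be the longer of the two.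

I turn to the geometry. How does the saddle point look? The calculation gives 1.30 Å for H3-C1 and 1.05 Å for H10-N7 and 2.21 Å for C4-C6 and 1.42 Å for C3-H3 and 1.76 Å for N10-H10 at the transition state.

Distances alone do not say how much bonding there is. I need bond orders, and a convention for them: charges are IAO charges and bond orders are Wiberg bond orders in the IAO basis, at B3LYP-D3(BJ)/def2-SVP on the data set's geometries. For the hydrogen that goes to nitrogen, H10-N7 has made 79% of its change in bond order at the transition state, and N10-H10 has made 83% of its change in bond order. For the hydrogen that goes to carbon, H3-C1 has made 55% of its change in bond order, and C3-H3 has made 59% of its change in bond order. I compare this pair directly: at the transition state, C3-H3 and H3-C1 are about equally far along. But H10 is further along than H3, so the guess that both hydrogens would move as one does not hold. The ring closure remains, and there C4-C6 has made 30% of its change in bond order at the transition state. Set against the transfer to nitrogen, at the transition state, C4-C6 is less advanced than H10-N7. Over the whole set, on average the several forming and breaking bonds stand at 61% of their change in bond order at the transition state.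

Where does the charge sit? The calculation gives a charge of -0.60 e on N10 and a charge of 0.29 e on H10. On the other partner it gives a charge of -0.37 e on N7 and a charge of -0.39 e on C6.

Now the energies. A convention comes with them: energies are given in electronic energy at B3LYP-D3/TZVP in the gas phase, unless something else is named, and a barrier is counted from the separate reactants, each as the data set optimised it on its own. The energies are the RGD1 data set's own, at B3LYP-D3/TZVP; the set assigned the saddle point to this reaction with a trained classifier and reports no path followed from it at a DFT level; bond orders and charges are ours, at B3LYP-D3(BJ)/def2-SVP on the data set's geometries. How high is the climb? The calculation gives a barrier of 59.8 kcal/mol in electronic energy at B3LYP-D3/TZVP in the gas phase (above the separate reactants, each as the data set optimised it on its own). How do the two sides compare? The calculation gives a reaction energy of 6.4 kcal/mol in electronic energy at B3LYP-D3/TZVP in the gas phase (between the molecules of the two sides, each as the data set optimised it on its own). For the back reaction it gives a reverse barrier of 53.4 kcal/mol in electronic energy at B3LYP-D3/TZVP in the gas phase (above the separate products, each as the data set optimised it on its own).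

I go through the guesses one at a time. On the height: the blind forecast of 55.0 kcal/mol for the barrier in electronic energy at B3LYP-D3/TZVP in the gas phase (above the separate reactants, each as the data set optimised it on its own) came out 4.8 kcal/mol too low. On the position of the saddle point: the blind forecast that the transition state would be central does not hold: the saddle point is late. On the forming bond to nitrogen: the blind forecast of 1.35 Å for H10-N7 at the transition state came out 0.30 Å too long. On the breaking bond of the amide: the forecast of 1.25 Å for N10-H10 came out 0.51 Å too short. A second calculation, at the more reliable ωB97M-V/def2-TZVP//B3LYP-D3(BJ)/def2-SVP and with each molecule at its lowest located minimum, gives this step a forward barrier of 69.7 kcal/mol and a reaction energy of -0.7 kcal/mol.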